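`C[N+:4](=[CH2:7])[CH2-:9].C[C:1]#[C:8]c1c(F)c(F)c(F)c(F)c1F`

One change only: the ring on C8 of the alkyne. It is pentafluorophenyl in `C[C:1]#[C:8]c1c(F)c(F)c(F)c(F)c1F` and 2-fluorophenyl in `C[C:1]#[C:8]c1ccccc1F`. That means five fluorines on the ring in one case, and in the other a single fluorine on the ring carbon next to the point of attachment. Everything else stays the same, including the methyl group on C1 and the other reactant, `[CH2:7]=[N+:4]([CH2-:9])C`, where N4 carries a methyl group and the two carbon ends C7 and C9.

Drawn out for the pentafluorophenyl member, the step is `C[N+:4](=[CH2:7])[CH2-:9].C[C:1]#[C:8]c1c(F)c(F)c(F)c(F)c1F>>C[N:4]1[CH2:7][C:1](C)=[C:8](c2c(F)c(F)c(F)c(F)c2F)[CH2:9]1`. Two bonds form: C7-C1 and C9-C8. C7, C1, C8, C9 and N4 make a five-membered ring in the product, and C1-C8, a triple bond in the alkyne, is a double bond in that ring, while N4-C7 drops from a double bond to a single bond. The changed group sits directly on C8, an atom that gains a bond.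

What does the swap do to the barrier? What happens at the two new bonds and on the reacting carbons? Where does each path end?

Barrier now. The setting, unless another is named: electronic energy, ωB97M-V/def2-TZVP//B3LYP-D3(BJ)/def2-SVP, the gas phase, with a barrier measured from the complex of the two partners. Going from the pentafluorophenyl member to the 2-fluorophenyl member raises the barrier in electronic energy above the complex of the two partners at ωB97M-V/def2-TZVP//B3LYP-D3(BJ)/def2-SVP in the gas phase by 1.3 kcal/mol, from 3.8 kcal/mol to 5.1 kcal/mol.

On to the transition state of each member. By bond order is meant the Wiberg bond order in the IAO basis, by charge the IAO charge, at B3LYP-D3(BJ)/def2-SVP. Where on the path does each saddle point fall? The transition state is early in both members.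

C9-C8 is the bond to ask about now: it forms on the carbon with the changed ring. Then C7-C1, which closes at the carbon with the methyl group. How far has each come in the two members, and how do the charges on C7, C9 and C8 compare? The two members are about the same in the share of its change in bond order that C7-C1 has made, the share of its change in bond order that C9-C8 has made, the charge on C7, the charge on C9 and the charge on C8, all at the transition state.

One reacting carbon remains, C1, the alkyne carbon bonded to C8. The charge on C1 at the transition state of the pentafluorophenyl member, -0.02 e, is more positive than that at the transition state of the 2-fluorophenyl member, -0.05 e.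

Next, the ends of the path. The calculation has a reaction energy for the pentafluorophenyl member of -81.5 kcal/mol in electronic energy between the minima at the two ends of the path at ωB97M-V/def2-TZVP//B3LYP-D3(BJ)/def2-SVP in the gas phase. The other ring comes with a reaction energy for the 2-fluorophenyl member of -80.5 kcal/mol in electronic energy between the minima at the two ends of the path at ωB97M-V/def2-TZVP//B3LYP-D3(BJ)/def2-SVP in the gas phase.

Does the gap between the barriers hang on the energy method? The pentafluorophenyl member has a 2.5 kcal/mol barrier in electronic energy above the complex of the two partners at B3LYP-D3(BJ)/def2-SVP in the gas phase for the pentafluorophenyl member. The 2-fluorophenyl member shows a 3.4 kcal/mol barrier in electronic energy above the complex of the two partners at B3LYP-D3(BJ)/def2-SVP in the gas phase for the 2-fluorophenyl member.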